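Question: how high is the barrier for the loss of ketene from `O=C1CCC(O)C(=O)C1`, and what does the transition state look like, as judged from the structures alone and then by the calculation?

The forecaster could see the labelled reaction `O=[C:8]1[CH2:1][C:6](=O)C(O)C[CH2:9]1>>O=[C:6]1C(O)C[CH2:9]1.O=[C:8]=[CH2:1]`, the list of bonds that change, the level of theory and the medium. It could see no energy, no distance and no bond order. The structures as drawn tell this much. The reactant is a six-membered ring with two ketone groups, at C8 and at C6, and the methylene carbon C1 between them. A hydroxyl group stands on the ring carbon next to C6. The methylene carbon C9 is bonded to C8 on the other side. In the step C9-C6 forms, while C1-C6 breaks and C9-C8 breaks. The carbon C9 thus moves from one carbonyl carbon to the other, and the remaining ring atoms close up to the four-membered ketone `O=C1CCC1O`. The atoms C8 and C1 leave as `[CH2:1]=[C:8]=O`, and C1-C8 rises to a double bond.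

From these structures the forecaster reasoned that no group on the ring gives real help. The hydroxyl group could only weakly stabilise whatever develops at C6, it thought. The forecaster judged that the two carbonyl groups are not placed for a cyclic array of six electrons. It therefore expected a very large barrier, of the kind it would assign to a thermal cleavage of carbon-carbon bonds without electronic assistance. The forecaster argued that the products cost energy, since a small ring is made and a ketene is set free. The transition state should then come late and look like the products. Both breaking bonds were expected to be well stretched. Of the two, the forecaster pictured C1-C6 as the more stretched, since the departing methylene carbon would gain its stabilisation late on the path.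

Now the calculation, beginning with the geometry. The reacting atoms C1, C6, C8 and C9 form a ring of four atoms at the saddle point. The bond between the two carbonyl carbons' shared methylene and C6 starts with a C1-C6 distance of 1.51 Å at the reactant end of the path, and the optimised saddle point has a C1-C6 distance of 1.65 Å at the transition state. On this distance, the forecast of 2.25 Å for C1-C6 is 0.60 Å longer than the calculated value. The other breaking bond starts from a C9-C8 distance of 1.52 Å at the reactant end of the path, and the saddle point shows a C9-C8 distance of 2.46 Å at the transition state. The forecast of 2.15 Å for C9-C8 is 0.31 Å shorter than the calculated value. Set side by side, C9-C8 at the transition state, 2.46 Å, is longer than C1-C6, 1.65 Å. The new bond is found with a C9-C6 distance of 1.86 Å at the transition state, on its way to a C9-C6 distance of 1.53 Å at the product end of the path.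

The next question is how high the saddle point lies. For the convention, barriers are counted from the minimum at the reactant end of the path; unless something else is named they are given in electronic energy, in the gas phase, at ωB97M-V/def2-TZVP//B3LYP-D3(BJ)/def2-SVP. The three functionals can be compared on the same geometries: the barrier in electronic energy above the minimum at the reactant end of the path in the gas phase, always with the saddle point and the minima on both sides as optimised at B3LYP-D3(BJ)/def2-SVP, comes to 93.8 kcal/mol at B3LYP-D3(BJ)/def2-SVP, 93.0 kcal/mol at M06-2X/def2-TZVP and 93.2 kcal/mol at ωB97M-V/def2-TZVP. Regarding the height, the blind forecast of 72.0 kcal/mol for the barrier in electronic energy above the minimum at the reactant end of the path at ωB97M-V/def2-TZVP//B3LYP-D3(BJ)/def2-SVP in the gas phase lies 21.2 kcal/mol under the calculated value. The products lie at a reaction energy of 45.8 kcal/mol in electronic energy between the minima at the two ends of the path at ωB97M-V/def2-TZVP//B3LYP-D3(BJ)/def2-SVP in the gas phase.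

What remains is how far each bond has come at the saddle point. For the meaning of the terms, the charges are IAO charges and the bond orders are of Wiberg's kind, in the IAO basis, at B3LYP-D3(BJ)/def2-SVP. In the calculation C9-C8 stands at 85% of its change in bond order at the transition state, and C9-C6 stands at 63% of its change in bond order. For the third bond, C1-C6 stands at 28% of its change in bond order. The departing fragment shows C1-C8 with a bond order of 1.20. As for the sequence, along the path C9-C8 changes before C1-C6, and along the path C1-C6 lags behind C9-C6. Along the path the bonds change in one stage. On average the three forming and breaking bonds stand at 58% of their change in bond order at the transition state. Concerning the place of the saddle point on the path, the blind forecast that the transition state would be late does not hold: the saddle point is central.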